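Notes to self on the ring cleavage of `CC1(N)CNC(O)C1`, labelled `C[C:4]1(N)[CH2:8][NH:3][CH:1](O)[CH2:5]1`.

Start with what sits where. The reactant is a five-membered ring made of C1, N3, C8, C4 and C5. C1 carries a hydroxyl group and is bonded to N3, which bears one hydrogen. C4 carries a methyl group and an amino group. C8 and C5 are plain methylene carbons, C8 between N3 and C4, C5 between C4 and C1.

The whole step is `C[C:4]1(N)[CH2:8][NH:3][CH:1](O)[CH2:5]1>>O[CH-:1][NH+:3]=[CH2:8].C[C:4](N)=[CH2:5]`. Two ring bonds go: C1-C5 breaks and C4-C8 breaks. That splits the ring into a three-atom fragment C1, N3, C8, in which N3-C8 rises to a double bond, drawn as `[CH2:8]=[NH+:3][CH-:1]O` with a formal negative charge on C1 and a formal positive charge on N3, and a two-carbon fragment, `[CH2:5]=[C:4](C)N`, in which C4-C5 rises to a double bond and C4 keeps its methyl and amino groups. At the saddle point the reacting atoms form a ring of five atoms.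

The saddle point and the minima on both sides were optimised at B3LYP-D3(BJ)/def2-SVP; the other levels are single points on those geometries. Questions to keep in view: how high is the barrier at the geometry's own level, and how does the number move when the level changes?

Convention for what follows: energies are given in electronic energy at B3LYP-D3(BJ)/def2-SVP in the gas phase, unless something else is named, and a barrier is counted from the minimum at the reactant end of the path.

Barriers: the calculation gives that on the geometries optimised at B3LYP-D3(BJ)/def2-SVP, the saddle point's and those of the minima on both sides, the barrier in electronic energy above the minimum at the reactant end of the path in the gas phase comes to 70.4 kcal/mol at B3LYP/def2-SVP, 80.9 kcal/mol at ωB97M-V/def2-TZVP and 70.5 kcal/mol at B3LYP-D3(BJ)/def2-SVP.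

Next the reaction energies. At the geometry's own level the calculation gives a reaction energy of 54.8 kcal/mol in electronic energy between the minima at the two ends of the path at B3LYP-D3(BJ)/def2-SVP in the gas phase. Leaving out the dispersion term gives a reaction energy of 54.2 kcal/mol in electronic energy between the minima at the two ends of the path at B3LYP/def2-SVP//B3LYP-D3(BJ)/def2-SVP in the gas phase. The other functional gives a reaction energy of 67.0 kcal/mol in electronic energy between the minima at the two ends of the path at ωB97M-V/def2-TZVP//B3LYP-D3(BJ)/def2-SVP in the gas phase.

Now the shifts of the barrier against the geometry's own level, same order of levels. According to the calculation, going from B3LYP-D3(BJ)/def2-SVP to B3LYP/def2-SVP//B3LYP-D3(BJ)/def2-SVP, in electronic energy in the gas phase, moves the barrier, counted from the minimum at the reactant end of the path, by 0.1 kcal/mol, which counts as about the same. For the second functional, going from B3LYP-D3(BJ)/def2-SVP to ωB97M-V/def2-TZVP//B3LYP-D3(BJ)/def2-SVP, in electronic energy in the gas phase, raises the barrier, counted from the minimum at the reactant end of the path, by 10.4 kcal/mol.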